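On seeing `Clc1ccc([NH2:8])cc1.C=CC(C)=[C:3]=[O:7]>>C=C/C(C)=[C:3](/[NH2+:8]c1ccc(Cl)cc1)[O-:7]`, the forecaster thought of a weak nucleophile meeting a substituted heterocumulene. The step drawn here, read from left to right, is a binding step of an addition of a nitrogen nucleophile to a heterocumulene (the nitrogen binds to the middle carbon and the zwitterion forms). Partner A is `[NH2:8]c1ccc(Cl)cc1`, which bears N8, and partner B is `C=CC(C)=[C:3]=[O:7]`, which bears C3 and O7.

What can be read from the drawing alone? N8 stands on a benzene ring with a chlorine para to it, and it brings two hydrogens. C3 is bonded to O7 and to a carbon that bears a methyl group and a vinyl group. N8-C3 forms and C3-O7 drops to a single bond. The product carries a formal positive charge on N8 and a formal negative charge on O7, and no hydrogen moves.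

The forecaster reasoned that the lone pair of N8 would be delocalised into the ring. It reasoned that the para chlorine would deactivate the amine further. What should that do to the transition state? The forecaster argued that a poor nucleophile would need the new bond rather well formed before the charge separation was paid for. It concluded that the transition state should be late and should resemble the product. The forecaster expected N8-C3 to be short there already. And the barrier? The forecaster judged that the zwitterion would gain only modest help from the medium, and that the deactivated amine and the substituted ketene would push the barrier up.

Three things have to be known now: how high the saddle point stands, how long N8-C3 is there, and how far the bonds have come. Energies are given in electronic energy at ωB97M-V/def2-TZVP//B3LYP-D3(BJ)/ma-def2-SVP (with p functions on hydrogen) in a conductor-like polarizable continuum model of tetrahydrofuran, unless something else is named, and a barrier is counted from the separated molecules; the geometries were optimised in that medium too.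

Does the step cost energy from end to end? The calculation assigns it a reaction energy in electronic energy between the separate, relaxed molecules of the two sides at ωB97M-V/def2-TZVP//B3LYP-D3(BJ)/ma-def2-SVP (with p functions on hydrogen) in a conductor-like polarizable continuum model of tetrahydrofuran that comes to 0.8 kcal/mol. How high is the climb on the way? The barrier in electronic energy above the separated molecules in a conductor-like polarizable continuum model of tetrahydrofuran, always with the saddle point and the minima on both sides as optimised at B3LYP-D3(BJ)/ma-def2-SVP (with p functions on hydrogen), comes to 4.2 kcal/mol at M06-2X/def2-TZVP, 2.4 kcal/mol at PBE0-D3(BJ)/def2-TZVP, 4.7 kcal/mol at ωB97X-D/def2-TZVP and 3.6 kcal/mol at ωB97M-V/def2-TZVP. The blind forecast of 9.0 kcal/mol for the barrier in electronic energy above the separated molecules at ωB97M-V/def2-TZVP//B3LYP-D3(BJ)/ma-def2-SVP (with p functions on hydrogen) in a conductor-like polarizable continuum model of tetrahydrofuran lies 5.4 kcal/mol over the calculated value.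

What has to be paid to reach that saddle point, and by which molecule? The electronic distortion energy of partner B at B3LYP-D3(BJ)/ma-def2-SVP (with p functions on hydrogen) in a conductor-like polarizable continuum model of tetrahydrofuran, 11.8 kcal/mol, is larger than that of partner A, 0.5 kcal/mol. Set against that cost is an electronic interaction energy of -11.3 kcal/mol between the two distorted partners at the transition state at B3LYP-D3(BJ)/ma-def2-SVP (with p functions on hydrogen) in a conductor-like polarizable continuum model of tetrahydrofuran. Which pair of frontier orbitals is the one to look at? The gap from the HOMO of partner A to the LUMO of partner B at B3LYP-D3(BJ)/ma-def2-SVP (with p functions on hydrogen), 4.5 eV, is smaller than the gap from the HOMO of partner B to the LUMO of partner A at B3LYP-D3(BJ)/ma-def2-SVP (with p functions on hydrogen), 5.2 eV.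

Before any charge is quoted, the terms need fixing: by bond order is meant the Wiberg bond order in the IAO basis, by charge the IAO charge, at B3LYP-D3(BJ)/ma-def2-SVP (with p functions on hydrogen). Has charge crossed between the molecules at the saddle point? Partner A has given up 0.24 e of charge at the transition state, and partner B has taken up 0.24 e of charge at the transition state. Where does it show on the reacting atoms? N8 carries -0.52 e on N8 at the reactant end of the path and then -0.41 e on N8 at the transition state. C3 has 0.44 e on C3 at the reactant end of the path and then 0.39 e on C3 at the transition state.

Now the forming bond: how long is it? The optimised structures have N8-C3 measuring 1.60 Å at the product end of the path and N8-C3 measuring 2.14 Å at the transition state. The forecast of 1.85 Å for N8-C3 is 0.29 Å shorter than the calculated value.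

What do the bond orders add to that length? The saddle point shows an N8-C3 bond order of 0.28 and a C3-O7 bond order of 1.84. How far has the new bond come? N8-C3 has made 39% of its change in bond order, and along the path the bonds change in one stage. The blind forecast that the transition state would be late does not hold: this is an early transition state.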